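`[O:1]=[C:4]([c:5]1cncc[cH:3]1)[N:6]([CH:7]1CC1)[C@H:2](C(C)C)C(=O)NCC=C`

What stays the same on both sides of the step: every bond, the stereocentre at C2, the pyridine ring on C4, the cyclopropyl ring on N6, and the isopropyl group and the allyl amide on C2. `[O:1]=[C:4]([c:5]1cncc[cH:3]1)[N:6]([CH:7]1CC1)[C@H:2](C(C)C)C(=O)NCC=C` No bond forms or breaks: this is a turn about the carbon-nitrogen bond in a tertiary amide. The moving part is C4-N6, which carries O1 and C5 at its carbon end and C2 and C7 at its nitrogen end. Behind the energies and coordinates stands OrbMol v2 (a neural network potential). C2 is the busy branch, a carbon holding the isopropyl group and the secondary amide, while C7 is the ring carbon of the cyclopropyl group. C5 sits in the pyridine ring with C3 as one of its neighbours.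

The drawing leaves plenty open. Which group on N6 sits beside O1 at the outset, and which at the finish? How do those two groups lie at the top? How far does C4-N6 stretch on the way up? Does N6 stay flat? Does C4-O1 respond? Does the pyridine ring hold its angle to the carbonyl? How high is the barrier, and do the two minima lie level?

Nitrogen end first. C2 and C7 trade places: C2 is on the side of O1 at the outset, C7 at the finish. At the top both groups on N6 lean toward O1, one on each face of the carbonyl plane. The torsion angle O1-C4-N6-C2 reads 66° at the top, against about -5° at the outset and about 115° at the finish. At the outset the torsion angle O1-C4-N6-C7 is about 180°, at the top -74°, at the finish about -25°.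

Now the axis and its neighbours. At the top C4-N6 is 1.43 Å; it is 1.36 Å at the outset and 1.40 Å at the finish. At the outset the angle sum at N6 is 360°, at the top about 345°, at the finish 350°. C4-O1 measures 1.21 Å at the top, against 1.23 Å at the outset and 1.22 Å at the finish. At the top C4-C5 stands at 1.49 Å; it is 1.50 Å at the outset and 1.49 Å at the finish.

Then the aromatic side. C4-C5 turns as well on the way. At the top the departure from flat about C4-C5 comes to about 5°; it is about 55° at the outset and about 30° at the finish. OrbMol v2 approximates ωB97M-V with def2-TZVPD. Now the energies. Values are gas-phase electronic energy, measured from the starting minimum. The climb takes a barrier of 8.6 kcal/mol. The path started from a single initial conformer. The second minimum sits 5.1 kcal/mol above the first, which leaves 3.5 kcal/mol for the reverse step. Just one of the two paths over the top was computed.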